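The forecaster's first thought, class, went to the drawing you see here: `Clc1ccc(/[CH:6]=[S+:4]/[O-:3])cc1.[CH:2]#[CH:7]>>Clc1ccc([C@@H:6]2[S:4][O:3][CH:7]=[CH:2]2)cc1`. As drawn, from left to right, this step is a 1,3-dipolar cycloaddition of a sulfine (a thiocarbonyl oxide) to an alkyne. Partner A is `[O-:3]/[S+:4]=[CH:6]/c1ccc(Cl)cc1`, which bears O3, S4 and C6, and partner B is `[CH:2]#[CH:7]`, which bears C2 and C7.

Read the drawing with me. S4 stands between O3 and C6, with the formal positive charge on S4 and the formal negative charge on O3. C6 carries a hydrogen and the chloroaryl ring. Partner B is two carbons joined by a triple bond, with one hydrogen on each. What has to happen? C6-C2 forms and O3-C7 forms, so a five-membered ring closes, with C6, S4, O3, C7 and C2 as its members. In the product as drawn, C2-C7 is a double bond and C6-S4 is a single bond.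

With only this in front of you, how would you estimate the climb? The forecaster reasoned that nothing on acetylene would activate it. It thought that neither frontier orbital pairing would be strongly favoured. It argued that the barrier should come mainly from distortion, from bending the linear alkyne and pyramidalizing C6. It expected the chloroaryl group on C6 to delocalize the dipole and to stabilize the reactant somewhat. The forecaster concluded that this should raise the barrier above that of a bare sulfine.

And the forming bonds at the saddle point? The forecaster judged O3 to be the charged and more nucleophilic end, and it expected the bond to C7 to be the shorter one. It expected C6 to need more rehybridization, and it thought that C6-C2 would be the longer bond. The forecaster pictured a transition state with both forming bonds still long and the acetylene only partly bent. It expected a clearly exothermic reaction, and it concluded that the transition state should be central, between reactant and product.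

Now you leave the drawing and turn to the calculation. What sort of saddle point is there? The optimised structure has a single imaginary frequency of 480i cm-1, and the path has a single stage. Of the stretching of the two forming bonds in the imaginary mode, C6-C2 makes up 54%, and of the stretching of the two forming bonds in the imaginary mode, O3-C7 makes up 46%.

Take the carbon end. The calculation places a C6-C2 distance of 2.20 Å at the transition state. The forecast of 2.30 Å for C6-C2 was 0.10 Å too long, which counts as a hit.

Then the oxygen end, where the saddle point has an O3-C7 distance of 2.13 Å. The forecast of 2.10 Å for O3-C7 was 0.03 Å too short, which counts as a hit.

What remains for these two bonds to do? Go to the ring at the end of the path: there you meet a C6-C2 distance of 1.51 Å at the product end of the path, and beside it an O3-C7 distance of 1.35 Å.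

Lengths are one gauge, and bond orders are another. Charges are IAO charges and bond orders are Wiberg bond orders in the IAO basis, at B3LYP-D3(BJ)/def2-SVP. The bond order of C6-C2 at the transition state, 0.34, and that of O3-C7, 0.31, are about the same. Inside the partners you find a bond order of 1.28 for C6-S4 at the transition state, a bond order of 2.55 for C2-C7 and a bond order of 1.15 for O3-S4.

How far along is that, then? C6-C2 stands at 34% of its change in bond order, and O3-C7 stands at 27% of its change in bond order. On average the two forming bonds stand at 30% of their change in bond order. On the look of the saddle point, the blind forecast that the transition state would be central does not hold: the transition state is early.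

What about charge passing between the partners? Partner A has taken up 0.04 e of charge at the transition state, and partner B has given up 0.04 e of charge at the transition state.

Now the energies, and the orbitals that go with them. What follows is electronic energy with zero-point energy at ωB97M-V/def2-TZVP on geometries from B3LYP-D3(BJ)/def2-SVP in the gas phase wherever nothing else is named, with each barrier counted from the separated molecules. Start with the separated partners. Partner A brings the HOMO of partner A at -6.3 eV at B3LYP-D3(BJ)/def2-SVP and the LUMO of partner A at -2.8 eV at B3LYP-D3(BJ)/def2-SVP. Partner B brings the HOMO of partner B at -8.0 eV at B3LYP-D3(BJ)/def2-SVP and the LUMO of partner B at 1.0 eV at B3LYP-D3(BJ)/def2-SVP. Pair them across and the gap from the HOMO of partner A to the LUMO of partner B at B3LYP-D3(BJ)/def2-SVP, 7.2 eV, is larger than the gap from the HOMO of partner B to the LUMO of partner A at B3LYP-D3(BJ)/def2-SVP, 5.2 eV.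

Next, the whole step: the calculation gives a -48.0 kcal/mol reaction energy in electronic energy with zero-point energy between the separate, relaxed molecules of the two sides at ωB97M-V/def2-TZVP//B3LYP-D3(BJ)/def2-SVP in the gas phase.

What does it cost to bend the partners into their shapes at the saddle point? The electronic distortion energy of partner A at B3LYP-D3(BJ)/def2-SVP in the gas phase, 10.8 kcal/mol, is larger than that of partner B, 8.0 kcal/mol. The 10.8 kcal/mol of electronic energy to distort partner A, the 8.0 kcal/mol of electronic energy to distort partner B and the electronic interaction energy of -8.5 kcal/mol between them add up to the barrier of 10.3 kcal/mol in electronic energy above the separated molecules at B3LYP-D3(BJ)/def2-SVP in the gas phase.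

So how high is the barrier you came for? The calculation arrives at a 20.4 kcal/mol barrier in electronic energy with zero-point energy above the separated molecules at ωB97M-V/def2-TZVP//B3LYP-D3(BJ)/def2-SVP in the gas phase. The blind forecast of 17.0 kcal/mol for the barrier in electronic energy with zero-point energy above the separated molecules at ωB97M-V/def2-TZVP//B3LYP-D3(BJ)/def2-SVP in the gas phase was 3.4 kcal/mol too low.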